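Which bonds have to be made and broken in `COC(=O)Cc1cccc[n:9]1.C[C:7](=[O:6])[O:8][OH:4]>>COC(=O)Cc1cccc[n+:9]1[O-:4].C[C:7]([OH:6])=[O:8]`?

The step drawn here, read from left to right, is an oxidation of a pyridine at nitrogen to its N-oxide by a peracid.

Two bonds form, N9-O4 and H4-O6, and two break, O4-H4 and O4-O8, all in the same step. O4 passes from O8 to N9, and H4 passes from O4 to O6.

Take the ring-bearing reactant next. N9 is the nitrogen of a six-membered pyridine ring, bonded to two ring carbons; it carries no hydrogen and, as drawn, no formal charge. One of those two ring carbons bears a hydrogen. The other bears a methylene group, and that methylene is bonded to the carbonyl carbon of a methyl ester.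

The other reactant is peracetic acid. Its C7 carries a methyl group, a double bond to O6 and a single bond to O8. O8 is bonded to O4, and O4 carries H4 at the end of the chain.

On the product side, N9 has a formal positive charge. O4 is bonded to N9 alone and has a formal negative charge. The second product is acetic acid. In it, C7-O6 drops to a single bond and O8-C7 rises to a double bond, which makes O8 the carbonyl oxygen and O6 the hydroxyl oxygen.

Every barrier is taken from the separated molecules; the level is B3LYP-D3(BJ)/def2-SVP throughout, and the kind of energy is electronic; the structures are the gas-phase ones throughout, and a solvent model is laid on them in single-point calculations. For this step the calculation gives a barrier of 6.0 kcal/mol in the gas phase and of 4.3 kcal/mol in a conductor-like polarizable continuum model of toluene; the shift with the change of medium is -1.7 kcal/mol. Looking at all 57 counted steps of this class, the barrier shifts by a median of -2.4 kcal/mol, in eight of ten steps by -2.8 kcal/mol to -1.7 kcal/mol; this step is one of the counted; it lies at the upper edge of that span. With a further step of the class in view, take 2.4 kcal/mol off the value in the gas phase, and the result estimates that step's barrier in the conductor-like model of toluene, plus or minus 0.7 kcal/mol (so far does the span reach from its median); what the margin covers is the shift's spread among the counted steps, not a model's error. Worked through for this step, 6.0 kcal/mol less 2.4 kcal/mol equals 3.6 kcal/mol; computed in the conductor-like model of toluene, the barrier is 4.3 kcal/mol; the two lie 0.7 kcal/mol apart, inside the margin; without the 2.4 kcal/mol of the rule the gap is 1.7 kcal/mol. With the geometries unchanged, a better level, ωB97M-V/def2-TZVP, gives this step a gas-phase barrier of 19.1 kcal/mol.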